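At the reactant end of the path stand the two molecules on the left of `C=CC[N:2]=[N+:9]=[N-:3].C/[CH:5]=[CH:8]/CO>>C=CC[N:2]1[N:9]=[N:3][C@H:8](CO)[C@H:5]1C`. One of them holds a chain of three nitrogens: N2 carries a three-carbon group that ends in a terminal double bond, N9 in the middle bears a formal positive charge, and N3 at the other end bears a formal negative charge. The other molecule has a double bond between C5 and C8, drawn trans, with a methyl group on C5 and a hydroxymethyl group on C8.

The step drawn here, read from left to right, is a 1,3-dipolar cycloaddition of an azide to an alkene.

Reading the right-hand side against the left, two bonds form, N2-C5 and N3-C8. These close a five-membered ring of N2, N9, N3, C8 and C5, with the methyl group on C5 and the hydroxymethyl group on C8. C5-C8 drops to a single bond, and N2-N9 drops to a single bond as well. The terminal double bond of the three-carbon group is drawn the same on both sides.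

The heights along the path lie beyond the drawing and belong to the calculation. Two conventions come with it. What follows is electronic energy at B3LYP-D3(BJ)/def2-SVP in the gas phase, with each barrier counted from the complex of the two partners, wherever nothing else is named. By bond order is meant the Wiberg bond order in the IAO basis, by charge the IAO charge.

Where does the transition state lie? 42% of the stretch of the path in which the bonds change lies before the transition state. The atoms to read there are the pairs N2 with C5 and N3 with C8: at 42% of the stretch of the path in which the bonds change, the electronic energy at B3LYP-D3(BJ)/def2-SVP in the gas phase is 19.9 kcal/mol above the complex of the two partners, with N2-C5 at 2.17 Å (bond order 0.30), N3-C8 at 2.18 Å (0.34).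

How high is the barrier? The calculation finds a 19.9 kcal/mol barrier above the complex of the two partners, in electronic energy at B3LYP-D3(BJ)/def2-SVP in the gas phase. Beside it stands a 23.8 kcal/mol barrier above the complex of the two partners, in electronic energy at ωB97M-V/def2-TZVP//B3LYP-D3(BJ)/def2-SVP in the gas phase.

How far have the bond changes come at the transition state? Judged by how far the bond changes have come at the transition state, 33% on average (under 40% early, over 60% late), the transition state is early; the per cent of the stretch says where it lies on the way, which is another measure. The path has a single stage.

The same two pairs of atoms, N2 with C5 and N3 with C8, are the ones to read again at a point beyond the transition state: at 74% of the stretch of the path in which the bonds change, the electronic energy at B3LYP-D3(BJ)/def2-SVP in the gas phase is 7.3 kcal/mol above the complex of the two partners, with N2-C5 at 1.86 Å (bond order 0.68), N3-C8 at 1.81 Å (0.75).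

The point at 74% of that stretch is not the path's end: its energy stands 30.8 kcal/mol above the minimum at the product end of the path. The step comes with a reaction energy that comes to -23.5 kcal/mol between the minima at the two ends of the path, in electronic energy at B3LYP-D3(BJ)/def2-SVP in the gas phase.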